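`FC(F)[C:4]#[N+:2][S-:5].CC[C:9](C=O)=[CH2:6]>>CC[C@@:9]1(C=O)[S:5][N:2]=[C:4](C(F)F)[CH2:6]1`

`[CH:4]#[N+:2][S-:5].CC[C:9](C=O)=[CH2:6]>>CC[C@@:9]1(C=O)[S:5][N:2]=[CH:4][CH2:6]1`

The two reactions shown share their class: either one, taken from left to right as drawn, is a 1,3-dipolar cycloaddition of a nitrile sulfide to an alkene.

The difluoromethyl member and the hydrogen member differ in one group: the difluoromethyl member carries a difluoromethyl group on C4 where the hydrogen member carries a hydrogen atom. On the left-hand side of each reaction stand two molecules. One is the nitrile sulfide, a chain of C4, N2 and S5 with a triple bond between C4 and N2, a positive formal charge on N2 and a negative formal charge on S5. The other is an alkene, with a terminal methylene carbon C6 doubly bonded to C9, and C9 bears an aldehyde group and an ethyl group. The right-hand side of each reaction is one molecule with a five-membered ring and no formal charges. That ring runs through C9, S5, N2, C4 and C6. Two bonds are new on the right-hand side: C4-C6 forms and S5-C9 forms. C6-C9 drops to a single bond, and C4-N2 is drawn there as a double bond. No bond is gone outright. The varied group stands on C4 on each side, on an atom whose bonds change: on the left-hand side at the end of the triple bond to N2, on the right-hand side on the ring carbon of the double bond to N2, which also holds the new bond to C6.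

Reactants and products keep their gas-phase structures, and the solvent model is applied to these in a single-point calculation; the four reaction energies are electronic energies, computed at B3LYP-D3(BJ)/def2-SVP; lower means more negative or less positive, and a lower member is named only where the two differ by more than 1.0 kcal/mol; for both members the reaction energy is taken between the separate, relaxed molecules of the two sides, right-hand side less left-hand side.

Taken in the gas phase, the reaction energy is -50.4 kcal/mol in the difluoromethyl member's case and -44.1 kcal/mol in the hydrogen member's; the two differ by 6.3 kcal/mol, with the difluoromethyl member the lower.

The difluoromethyl member has a reaction energy of -48.9 kcal/mol in a conductor-like polarizable continuum model of acetonitrile, the hydrogen member one of -41.7 kcal/mol: the difluoromethyl member is lower in reaction energy by 7.2 kcal/mol.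

The hydrogen member's reaction energy less the difluoromethyl member's equals the energy of an exchange on paper, in which the hydrogen member's reaction runs forwards and the difluoromethyl member's backwards.

The difluoromethyl member's reaction energy shifts by +1.5 kcal/mol between the gas phase and the conductor-like model of acetonitrile; the hydrogen member's shifts by +2.4 kcal/mol; with its sign, the difference is +6.3 kcal/mol before and +7.2 kcal/mol after the change, 0.9 kcal/mol apart.

Within the class (1,131 counted pairs from 621 reactions), signs aside, the median is 2.7 kcal/mol for a reaction energy's shift and 0.8 kcal/mol for a difference's change, and 1.6 kcal/mol bounds the change in eight pairs out of ten; of 879 pairs with a lower member in the gas phase, that member is still the lower in the conductor-like model of acetonitrile in 811, the other one in 2, and the call is too close in 66; this pair is part of that count.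

On a further pair from this class, the difference in the gas phase serves as the estimate in the conductor-like model of acetonitrile, to within 1.6 kcal/mol eight times out of ten; of the 879 ranked pairs the ranking survives in 811; one reaction energy alone shifts by 2.7 kcal/mol in the median, at least double the 0.8 kcal/mol of a difference; the accuracy of the continuum model is not what these counts test.

The rule, applied to this pair, misses by 0.9 kcal/mol, within the 1.6 kcal/mol allowed; the difluoromethyl member stays the lower member, in the gas phase and in the conductor-like model of acetonitrile.

How often such an estimate holds was counted on some computed cases of the class; for further cases it may hold less often.

On the same geometries the more reliable ωB97M-V/def2-TZVP gives gas-phase reaction energies of -57.7 kcal/mol for the difluoromethyl member and -51.0 kcal/mol for the hydrogen member.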